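Student: How close can someone come to the barrier and the saddle-point geometry of this amino-group exchange from the drawn structures alone?

Begin with what the forecaster could see. It had the two reactants, `[H]/[N:9]=[C:2](\C)CC` and `[H]/N=[C:7](/C)[NH2:4]`, and the one product, `[H]/N=[C:7](/C)[NH:9][C:2](C)(CC)[NH2:4]`. It was also told which bonds change, and the method and medium of the calculation. It had no energy, no length and no bond order.

The drawings themselves say a good deal. C2-N4 forms and C7-N9 forms. C7-N4 breaks. C2-N9 drops to a single bond. The four reacting atoms C2, N9, C7 and N4 make the ring of four atoms at the transition state. N9 carries one hydrogen on both sides of the equation, and N4 carries two on both sides. C2 carries a methyl and an ethyl group.

Now the reasoning toward the barrier. The forecaster reasoned that a four-membered arrangement would be costly and that no proton relay or catalyst would be there to ease it. It thought that the amidine bond to the amino group has some double-bond character, and that this would be lost when the amino nitrogen leaves. The forecaster pictured the amino nitrogen as ammonium-like while it bridges the two carbons, and it expected such a separation of charge to be expensive without a surrounding medium. It judged the imine carbon to be a weak electrophile with its two alkyl groups. Attraction between the two partners was expected to take something off the height again.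

For the geometry, the forecaster expected the breaking bond at the amidine carbon to be only moderately stretched. It expected the new bond from the amino nitrogen to the imine carbon to be still long. The forecaster concluded that a saddle point with one bond moderately stretched and the other partly made should be central.

Bond orders (Wiberg, IAO basis) and IAO charges are ours, at B3LYP-D3(BJ)/def2-SVP on the geometries of the RGD1 data set. The saddle point and the energies are that set's own: electronic energies at B3LYP-D3/TZVP in the gas phase, each side as the set optimised it, each molecule on its own. The set assigned the saddle point to this reaction with a trained classifier, and it reports no path followed from it at a DFT level.

Take the geometry first, bond by bond. For the new bond from the amino nitrogen, the optimised saddle point has C2-N4 at 1.64 Å at the transition state. On that distance, the forecast of 2.05 Å for C2-N4 is 0.41 Å longer than the calculated value. The bond that breaks comes next, and the same structure shows C7-N4 at 1.60 Å. The forecast of 1.65 Å for C7-N4 is 0.05 Å longer than the calculated value and counts as a hit. The other new bond of the ring is found with C7-N9 at 2.03 Å.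

Lengths are one reading of the saddle point, and bond orders are the other. For the amino nitrogen and its two carbons the analysis yields a C2-N4 bond order of 0.72 and a C7-N4 bond order of 0.76. Expressed as shares of each bond's change between the reactants and the product: C2-N4 has made 73% of its change in bond order, and C7-N4 has made 34% of its change in bond order. For the remaining new bond, C7-N9 has made 33% of its change in bond order. Across the three, the three forming and breaking bonds have made 47% of their change in bond order on average. As to where the saddle point stands: the blind forecast that the transition state would be central holds: the saddle point is central.

The energies come last. The product side gives a reaction energy of -13.2 kcal/mol. For the way back there is a 70.4 kcal/mol reverse barrier above the product. In the forward direction the calculation finds a barrier above the separate reactants that comes to 57.2 kcal/mol. Against this height, the blind forecast of 48.0 kcal/mol for the barrier lies 9.2 kcal/mol under the calculated value.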